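`COC(OC)[C:1](=[CH2:9])[CH2:7][N+:8](C)(C)[O-:3]`

C9-O3 and C7-N8 are the bonds to make and to break as you read `COC(OC)[C:1](=[CH2:9])[CH2:7][N+:8](C)(C)[O-:3]>>COC(OC)[C:1]([CH2:9][O:3][N:8](C)C)=[CH2:7]`. As drawn, from left to right, this step is a [2,3]-Meisenheimer rearrangement of an allylic amine oxide. What are you looking at on the left? N8 carries a formal positive charge and holds two methyl groups, the oxygen O3 with its formal negative charge, and the methylene carbon C7. C7 is bonded to C1, and C1 is doubly bonded to C9, a terminal methylene carbon. What else sits on C1? One more carbon, and that carbon bears two methoxy groups and one hydrogen. Now you can walk through the change. C9-O3 forms, and C7-N8 breaks. C9-C1 drops to a single bond, and C1-C7 rises to a double bond. What do you have on the right? O3 now links C9 to N8, and C7 is the terminal methylene carbon. And the formal charges? The product has none: N8 is a neutral nitrogen and O3 a neutral oxygen with two single bonds. One level serves throughout, B3LYP-D3(BJ)/def2-SVP, and the energies are electronic; the structures are the gas-phase ones throughout, and a solvent model is laid on them in single-point calculations; a barrier is counted from the reactant at its lowest located minimum. This step's barrier stands at 12.4 kcal/mol in the gas phase and at 17.7 kcal/mol in a conductor-like polarizable continuum model of acetonitrile: a change of +5.3 kcal/mol. With 45 steps of this class counted, the barrier shifts by a median of +4.3 kcal/mol, in eight of ten steps by +2.0 kcal/mol to +5.6 kcal/mol; this step belongs to those counted and lies within that span. As for a further step of this class, the estimate of the barrier in the conductor-like model of acetonitrile is the value in the gas phase plus 4.3 kcal/mol, in most cases within 2.3 kcal/mol, the farthest that the span runs from its median; what the margin covers is the shift's spread among the counted steps, not a model's error; the margin of this class is larger than half of its median shift (2.3 kcal/mol against 4.3 kcal/mol): in eight of ten counted steps the barrier shifts the same way, by +2.0 kcal/mol at one end and +5.6 kcal/mol at the other. For the step at hand, 12.4 kcal/mol plus 4.3 kcal/mol gives 16.7 kcal/mol; in the conductor-like model of acetonitrile the calculation finds 17.7 kcal/mol; the two lie 1.0 kcal/mol apart, inside the margin; with nothing added the gap would be 5.3 kcal/mol.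

How often such an estimate holds was counted on some computed cases of the class; for further cases it may hold less often.

On the same geometries the more reliable ωB97M-V/def2-TZVP gives this step a gas-phase barrier of 23.5 kcal/mol.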